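The drawn reaction is `c1c2c3[C@@H](CCC2)CN(C[CH:9]=[CH2:8])CCc3c(Cl)c1.C1C([C:2]#[N+:3][O-:1])CCCC1>>c12c3CCN(C[C@@H]2CCCc1ccc3Cl)C[C@H:9]1[O:1][N:3]=[C:2](C2CCCCC2)[CH2:8]1`. On the left stands the substrate, a fused ring system whose ring nitrogen carries an allyl group. Its terminal alkene carbon is C8, and C9 is the alkene carbon joined to the methylene group on that nitrogen. Beside it stands the cyclohexyl nitrile oxide, in which C2 bears the cyclohexyl ring and is joined to N3, and N3 is joined to O1. On the right the two molecules are one, and the product holds a new five-membered ring of three carbons, one nitrogen and one oxygen. In the drawing, C8-C2 and C9-O1 form, C8-C9 falls to a single bond, and C2-N3 falls from a triple to a double bond.

Read left to right, the step is a cycloaddition of a nitrile oxide to a terminal alkene.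

The forecaster saw the drawings, the bonds that change, the method and what was asked, but no number. The forecaster reasoned that the alkene would behave as a simple monosubstituted olefin. It expected only a mild inductive withdrawal from the nitrogen behind the methylene group. The fused ring system was thought to lie too far off to interfere seriously with the reacting atoms. The forecaster argued that the linear dipole would have to bend and the alkene pi bond would have to distort. It reasoned that the cost of this distortion should be offset by the large exothermicity. The forecaster assumed that an electronic energy counted from the separate molecules would carry no entropy penalty. It expected attractive dispersion between the two fragments to pull the barrier down further. The forecaster pictured an early transition state with both new bonds forming in one step. It reasoned that the terminal C8 should approach C2 readily. It expected C8-C2 to be the shorter of the two contacts and C9-O1 the looser one.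

Now to the energies. The zero is the separate molecules, in gas-phase electronic energy. Both energies and geometries were produced by OrbMol v2, a neural network potential. The potential approximates ωB97M-V/def2-TZVPD. Energies and geometries both include a correction from a small network taught on related steps at the potential's target DFT level.

Between the two sides the calculation gives a reaction energy of -51.5 kcal/mol between the separate, relaxed molecules of both sides. For the step itself the computed result is a barrier that comes to 11.4 kcal/mol. The blind forecast of 9.5 kcal/mol for the barrier ended up 1.9 kcal/mol too low. The barrier is that of one starting conformer.

Next comes the structure of the transition state. Wiberg bond orders and charges stem from GFN2-xTB. The two forming bonds show a C8-C2 bond order of 0.29 at the saddle and a C9-O1 bond order of 0.19. Within the reacting alkene and nitrile oxide units, the same structure has a C8-C9 bond order of 1.67, a C2-N3 bond order of 2.10 and an N3-O1 bond order of 1.35. As for charge, the substrate has given up electron density at the transition state, and the cyclohexyl nitrile oxide has taken up electron density at the saddle point.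

In the product, the new bonds stand at a C8-C2 distance of 1.50 Å in the path's last minimum and a C9-O1 distance of 1.45 Å at the end of the path. Back at the transition state, the optimised structure shows a C8-C2 distance of 2.12 Å in the transition structure. The guess of 2.25 Å for C8-C2 proved 0.13 Å too long. For the carbon-oxygen bond, the same structure shows a C9-O1 distance of 2.32 Å at the saddle point. The guess of 2.40 Å for C9-O1 was 0.08 Å too long.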